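`[Ni:6](<-[C:3]1N(C=CN1C(C)C)C(C)C)([Cl:5])[CH2:1][CH2:4]c1ccccc1OC[C@](NC(c1ccc(C)cc1)=O)(C)C#N`

Begin at Ni6, whose neighbours are C3, Cl5 and C1; C1 leads on to C4, which carries H4 and an aryl ring with an ether arm. Here is the step, and you can trace each of these atoms through it: `[Ni:6](<-[C:3]1N(C=CN1C(C)C)C(C)C)([Cl:5])[CH2:1][CH2:4]c1ccccc1OC[C@](NC(c1ccc(C)cc1)=O)(C)C#N>>[NiH:6]<-1(<-[CH:4](=[CH2:1]1)c1c(OC[C@@](NC(c2ccc(C)cc2)=O)(C#N)C)cccc1)([Cl:5])<-[C:3]1N(C=CN1C(C)C)C(C)C`

In kind, the step is a beta-hydride elimination at nickel. What sits on the metal? In the starting complex Ni6 holds a diisopropyl imidazolylidene carbene and chloride. At the start H4 and C4 are held by Ni6 in an agostic contact, which the drawing leaves out. In the drawing Ni6-H4 forms, and C4-H4 breaks; C4 joins Ni6 as part of the bound alkene. Energies and geometries were produced by OrbMol v2, which is a neural network potential. All three points were computed with paired spins, as a singlet.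

The forecaster was given the drawing, the kind of step, the method and a note on the starting form, but no number. The forecaster read the start as already well along the path, with the ring of Ni6, C1, C4 and H4 formed, the C4-H4 bond already stretched and little reorganisation left to do. H4 mainly had to move onto the metal while C1 and C4 closed into a side-on alkene, and the forecaster judged that the benzylic position and the aryl ring eased this, with the ortho alkoxy group lending some donation and the distant nitrile and amide arm counting for little. The carbene donor stayed opposite C1 and later opposite the alkene, which the forecaster took to suit back-donation, while chloride ended up opposite the hydride, a pairing it counted as favourable. The forecaster therefore looked for a small barrier, weighing a stabilised agostic minimum against a short motion. It took the end to lie slightly uphill, as strong agostic and carbon-metal bonding was traded for a hydride and a weakly held styrene-type alkene, with conjugation paying back part of the cost. At the saddle point it pictured Ni6-H4 as almost a full hydride bond.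

How far does H4 travel toward the metal? Ni6-H4 is 1.61 Å in the reactant form, 1.45 Å at the saddle point and 1.44 Å in the product form. On Ni6-H4 at the saddle the forecaster offered 1.47 Å, which is 0.02 Å too long. C4-H4 is 1.24 Å in the reactant form, and Ni6-C4 is 2.10 Å in the reactant form. What about the other bonds around the metal? Ni6-C1 is 1.89 Å in the reactant form and 1.99 Å at the transition state. In the reactant form C1-C4 is 1.47 Å, at the saddle point 1.40 Å, in the product form 1.36 Å. In the reactant form Ni6-C3 is 1.96 Å, at the transition state 1.91 Å, in the product form 1.87 Å. Ni6-Cl5 runs from 2.19 Å through 2.24 Å at the saddle point to 2.27 Å. The angle C3-Ni6-H4 reads 87° at the saddle, against 90° in the reactant form and 78° in the product form. At the start C1 stands across Ni6 from C3, at the end the former H4 from Cl5, and no rearranged form was computed. The saddle-point length of C4-H4 is left out, as the method fixes it less well.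

And the energies? OrbMol v2 imitates ωB97M-V/def2-TZVPD; a small network taught at this level on like steps corrected its electronic energies. Electronic energies contain no zero-point energy, and a hydrogen moves in this step. The zero is the starting minimum, with gas-phase electronic energy. You find that the step carries a barrier of 1.5 kcal/mol. The barrier rests on one starting conformer. The guess of 5.0 kcal/mol for the barrier turned out 3.5 kcal/mol too high. Does the end lie uphill? The second minimum sits 1.6 kcal/mol below the first. The guess for the end minus the start, 2.0 kcal/mol, ended up 3.6 kcal/mol too high. In one direction, forward or back, the barrier lies near the error of the method. The forward barrier stays below one kcal/mol once zero-point energy is added.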